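Student: Which bonds change in this step, and how high is its barrier?

Tutor: Start with the groups on and next to the reacting atoms, as the drawing has them: `Fc1ccccc1[C:8]1(c2ccccc2F)[N:4]=[N:6][CH2:9][S:7]1>>Fc1ccccc1[C-:8](c1ccccc1F)[S+:7]=[CH2:9].[N:4]#[N:6]`. C8 carries two fluorophenyl groups, each with its fluorine on the ring carbon next to the one bonded to C8. C9 is a methylene carbon with two hydrogens. The step drawn here, read from left to right, is a loss of dinitrogen from a 2,5-dihydro-1,3,4-thiadiazole to a reactive thiocarbonyl ylide, which goes on to a thiirane in the Barton-Kellogg olefination.

The reactant is a five-membered ring made of C8, N4, N6, C9 and S7. C8 has no hydrogen: its four bonds go to N4, S7 and the two aryl groups. N4 and N6 are joined by a double bond, and neither nitrogen bears a hydrogen. S7 stands between C8 and C9, with a single bond to each and no other substituent. Two bonds break in this step, C9-N6 and N4-C8, one at each end of the nitrogen pair. With both gone, the ring is open and the pair leaves as a separate molecule, dinitrogen, in which N4-N6 is a triple bond. The other product is an open chain of three atoms, C8, S7 and C9. In it C9-S7 rises to a double bond, S7 bears a positive formal charge and C8 a negative one.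

On geometries from B3LYP-D3(BJ)/def2-SVP throughout: electronic energies in the gas phase, with barriers from the reactant at its lowest located minimum. Between B3LYP-D3(BJ)/def2-SVP and ωB97M-V/def2-TZVP this step's barrier moves by +5.6 kcal/mol: from 19.8 kcal/mol to 25.4 kcal/mol. The median move among 36 steps of its class computed alike is +4.7 kcal/mol; eight of ten moves range from +2.7 kcal/mol to +5.6 kcal/mol: this step lies at the upper edge of that span. The barrier at ωB97M-V/def2-TZVP of a next step computed alike is estimated by its barrier at B3LYP-D3(BJ)/def2-SVP with the class's median added, give or take 2.0 kcal/mol: in the class itself that held for eight of ten or more of the steps. By themselves this step's two barriers differ by 5.6 kcal/mol; counting the median in, the sum is 24.5 kcal/mol, the distance 0.9 kcal/mol: within the allowance. This step is one of the 36 steps counted.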